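`C[C:1](C)=[N+:6]=[N-:4].C/[CH:8]=[CH:9]/C=O>>C[C:1]1(C)[N:6]=[N:4][C@@H:8](C)[C@@H:9]1C=O`

`C[C:1](C)=[N+:6]=[N-:4].C/[CH:9]=[CH:8]/C>>C[C:1]1(C)[N:6]=[N:4][C@H:8](C)[C@H:9]1C`

One class holds both reactions shown: taken from left to right as drawn, either one is a 1,3-dipolar cycloaddition of a diazo compound to an alkene.

A single group separates the two reactions: the formyl member has a formyl group on C9 where the methyl member has a methyl group. On the left-hand side of each stands the same diazo compound, whose C1 bears two methyl groups and is joined by a double bond to N6, which in turn is joined by a double bond to N4, with a formal positive charge on N6 and a formal negative charge on N4. Beside it stands an alkene with a double bond C9-C8 and a methyl group on C8. On the right-hand side of each stands one neutral molecule, a five-membered ring of C1, N6, N4, C8 and C9. Two bonds are new there: C1-C9 and N4-C8. C1-N6 drops to a single bond, and C9-C8 drops to a single bond; the formal charges are gone. The varied group stands directly on C9, one of the atoms whose bonds change, on both sides of each reaction: on the left-hand side on an alkene carbon, on the right-hand side on the ring carbon bonded to C1 and C8.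

The four reaction energies are computed at B3LYP-D3(BJ)/def2-SVP for the gas phase; either member's reaction energy is a difference between the separate, relaxed molecules of the two sides: right-hand side less left-hand side; which member has the lower, that is the more negative, reaction energy is said only for differences above 1.0 kcal/mol; neither kind of energy has structures of its own: structures and harmonic frequencies are those of B3LYP-D3(BJ)/def2-SVP; in the zero-point-corrected energy each molecule's electronic energy is raised by the zero-point energy of its harmonic vibrations. The formyl member's reaction energy in electronic energy amounts to -31.6 kcal/mol, the methyl member's to -35.2 kcal/mol; the two differ by 3.6 kcal/mol, with the methyl member the lower. The reaction energies in the zero-point-corrected energy are -27.0 kcal/mol (the formyl member) and -30.1 kcal/mol (the methyl member); the difference comes to 3.1 kcal/mol, and the lower value belongs to the methyl member. On paper, the methyl member's reaction forwards and the formyl member's backwards add up to an exchange, whose energy is the methyl member's reaction energy less the formyl member's. The formyl member's reaction energy shifts by +4.6 kcal/mol between electronic energy and the zero-point-corrected energy; the methyl member's shifts by +5.1 kcal/mol; the difference reads -3.6 kcal/mol in electronic energy and -3.1 kcal/mol in the zero-point-corrected energy and so changes by 0.5 kcal/mol. In this class, where 132 pairs of 150 reactions are counted, this change of the kind of energy shifts a reaction energy by 5.4 kcal/mol and the difference within a pair by 0.2 kcal/mol, median sizes; in eight pairs out of ten the difference changes by at most 0.4 kcal/mol; for the 92 pairs that can be ranked in electronic energy, the ranking in the zero-point-corrected energy is the same in 87, reversed in none and too close to call in 5; this pair was itself counted. If a further pair from the class is to be judged, no correction is applied: the difference in electronic energy is taken over in the zero-point-corrected energy, and eight times out of ten that misses by 0.4 kcal/mol or less; of the 92 ranked pairs the ranking survives in 87; for a single reaction energy the median shift is 5.4 kcal/mol, two times the difference's 0.2 kcal/mol or more; the counts compare one setting with the other and give no verdict on the harmonic treatment. For this pair the rule is off by 0.5 kcal/mol, a miss outside the 0.4 kcal/mol that covers eight pairs in ten; in electronic energy as in the zero-point-corrected energy, the lower reaction energy belongs to the methyl member.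

How often such an estimate holds was counted on some computed cases of the class; for further cases it may hold less often.

On the same geometries the more reliable ωB97M-V/def2-TZVP gives electronic reaction energies of -39.2 kcal/mol for the formyl member and -42.9 kcal/mol for the methyl member.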